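`CCOC(=O)[C:3]#[N+:2][O-:9].C[C:4]1=[CH:5]C1`

Bonds to sort out: C3-C4 forms and O9-C5 forms, C3-N2 drops from a triple to a double bond, and C4-C5 drops from a double to a single bond.

Now the molecules. The first is `CCOC(=O)[C:3]#[N+:2][O-:9]`, a nitrile oxide. Its reacting chain runs C3, N2, O9, with a formal positive charge on N2 and a formal negative charge on O9. C3 has no hydrogen. Its one substituent is an ethyl ester group, attached through the carbonyl carbon, which puts that carbonyl directly next to a reacting atom.

The second is `C[C:4]1=[CH:5]C1`, a cyclopropene. Its three-membered ring holds C4, C5 and an unlabelled methylene carbon bonded to both of them. The two labelled ring carbons carry different groups: C4 has a methyl group and C5 has one hydrogen.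

The pairing is fixed by the drawn product: C3 goes to the methyl-bearing C4, and O9 goes to the hydrogen-bearing C5. At the transition state, the reacting atoms C3, N2, O9, C5 and C4 form a ring of five atoms.

The product is `CCOC(=O)[C:3]1=[N:2][O:9][C@@H:5]2C[C@:4]12C`, a bicycle. Its five-membered ring runs C3, N2, O9, C5, C4, and the three-membered ring is still there, sharing C4 and C5 with the new ring. The ester group stays on C3, outside the ring, and C3 now has C4 as a neighbour. The methyl group stays on C4, which is bonded to C3, C5, the methylene carbon and that methyl group, so it carries no hydrogen. C5 keeps its hydrogen and is bonded to O9, C4 and the methylene carbon. N2 and O9 carry no formal charge in the product. C4 and C5 are both drawn as stereocentres.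

For this reaction's class there is a card, counted over 54 reactions that we computed ourselves; as drawn, each is a 1,3-dipolar cycloaddition of a nitrile oxide to an alkene, and each has a path that joins its two ends; all of them pair a nitrile oxide with a cyclopropene. The level is ωB97M-V/def2-TZVP//B3LYP-D3(BJ)/def2-SVP in the gas phase, the energies are electronic, and a barrier counts from the separated molecules. The card's median barrier is 9.7 kcal/mol, and eight of ten of its barriers lie between 8.6 kcal/mol and 12.7 kcal/mol. The card's test on itself: each member is left out in turn and given the median of the others; the mean absolute error is 1.4 kcal/mol, and 70% of the estimates lie within two kcal/mol. Made without this reaction, the estimate is 9.7 kcal/mol. Calculated, the barrier is 11.1 kcal/mol. That lies inside the span of the card's middle eight tenths. The estimate came out 1.4 kcal/mol too low, a miss about as large as the card's mean error of 1.4 kcal/mol. At the saddle point, for C3-C4 eight of ten of the card's reactions have 2.26 Å to 2.31 Å, the card estimates 2.28 Å, and the calculation gives 2.31 Å; for O9-C5 eight of ten of the card's reactions have 2.35 Å to 2.52 Å, the card estimates 2.43 Å, and the calculation gives 2.45 Å. By how far its bonds have changed, this is an early transition state.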